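The ring of atoms in which the bonds change has five members at the saddle point of this reaction: `CS(=O)(=O)[N:2]=[N+:7]=[N-:6].C1CC([CH:4]=[CH2:9])C1>>CS(=O)(=O)[N:2]1[N:7]=[N:6][CH2:9][C@@H:4]1C1CCC1`. Going round it, the atoms are N2, N7, N6, C9 and C4. In the azide `CS(=O)(=O)[N:2]=[N+:7]=[N-:6]`, N2 carries the sulfonyl group and N6 is the open end of the nitrogen chain. In the alkene `[CH2:9]=[CH:4]C1CCC1`, C4 carries the four-membered ring and C9 is the methylene end. Reading across to the product `CS(=O)(=O)[N:2]1[N:7]=[N:6][CH2:9][C@@H:4]1C1CCC1`, two bonds form: N2-C4 and N6-C9. C4-C9 drops to a single bond, and so does N2-N7. The step drawn here, read from left to right, is a 1,3-dipolar cycloaddition of an azide to an alkene.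

The saddle point and the minima on both sides were optimised at B3LYP-D3(BJ)/def2-SVP, and every other level here is a single point on those geometries. As a synthetic chemist, I want to see a barrier with its level attached. How high is this one at the level of the geometry? What do the other levels give for the same saddle point? Unless something else is named, barriers are counted from the separated molecules and given in electronic energy, in the gas phase, at B3LYP-D3(BJ)/def2-SVP.

The starting figure is a barrier that comes to 10.7 kcal/mol above the separated molecules, in electronic energy at B3LYP-D3(BJ)/def2-SVP in the gas phase. The first single point brings a barrier that comes to 16.8 kcal/mol above the separated molecules, in electronic energy at M06-2X/6-311+G(d,p)//B3LYP-D3(BJ)/def2-SVP in the gas phase. The second gives a barrier that comes to 21.2 kcal/mol above the separated molecules, in electronic energy at M06-2X/def2-TZVP//B3LYP-D3(BJ)/def2-SVP in the gas phase. Next comes a barrier that comes to 15.2 kcal/mol above the separated molecules, in electronic energy at PBE0-D3(BJ)/def2-TZVP//B3LYP-D3(BJ)/def2-SVP in the gas phase. The fourth single point brings a barrier that comes to 16.2 kcal/mol above the separated molecules, in electronic energy at ωB97X-D/6-311+G(d,p)//B3LYP-D3(BJ)/def2-SVP in the gas phase. The series closes with a barrier that comes to 15.2 kcal/mol above the separated molecules, in electronic energy at ωB97X-D/def2-SVP//B3LYP-D3(BJ)/def2-SVP in the gas phase.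

Now the other end of the path, where the new ring stands finished. What does each level give for the whole change from the two starting molecules to the product? The calculation starts from a -31.6 kcal/mol reaction energy between the separate, relaxed molecules of the two sides, in electronic energy at B3LYP-D3(BJ)/def2-SVP in the gas phase. Taken in the order used for the barriers, the first two single points bring a -35.3 kcal/mol reaction energy between the separate, relaxed molecules of the two sides, in electronic energy at M06-2X/6-311+G(d,p)//B3LYP-D3(BJ)/def2-SVP in the gas phase and a -29.4 kcal/mol reaction energy between the separate, relaxed molecules of the two sides, in electronic energy at M06-2X/def2-TZVP//B3LYP-D3(BJ)/def2-SVP in the gas phase. The third has a -31.4 kcal/mol reaction energy between the separate, relaxed molecules of the two sides, in electronic energy at PBE0-D3(BJ)/def2-TZVP//B3LYP-D3(BJ)/def2-SVP in the gas phase. The remaining pair is a -34.3 kcal/mol reaction energy between the separate, relaxed molecules of the two sides, in electronic energy at ωB97X-D/6-311+G(d,p)//B3LYP-D3(BJ)/def2-SVP in the gas phase and a -38.0 kcal/mol reaction energy between the separate, relaxed molecules of the two sides, in electronic energy at ωB97X-D/def2-SVP//B3LYP-D3(BJ)/def2-SVP in the gas phase.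

Back to the barrier, and to the question a reader of any paper has to ask: how far does each number stand from the one at the level of the geometry? Beginning with the first single point, from B3LYP-D3(BJ)/def2-SVP to M06-2X/6-311+G(d,p)//B3LYP-D3(BJ)/def2-SVP the barrier, counted from the separated molecules, rises by 6.1 kcal/mol; both barriers are in electronic energy in the gas phase. For the second, from B3LYP-D3(BJ)/def2-SVP to M06-2X/def2-TZVP//B3LYP-D3(BJ)/def2-SVP the barrier, counted from the separated molecules, rises by 10.5 kcal/mol; both barriers are in electronic energy in the gas phase. Moving on to the third, from B3LYP-D3(BJ)/def2-SVP to PBE0-D3(BJ)/def2-TZVP//B3LYP-D3(BJ)/def2-SVP the barrier, counted from the separated molecules, rises by 4.5 kcal/mol; both barriers are in electronic energy in the gas phase. With the fourth, from B3LYP-D3(BJ)/def2-SVP to ωB97X-D/6-311+G(d,p)//B3LYP-D3(BJ)/def2-SVP the barrier, counted from the separated molecules, rises by 5.5 kcal/mol; both barriers are in electronic energy in the gas phase. And for the fifth, from B3LYP-D3(BJ)/def2-SVP to ωB97X-D/def2-SVP//B3LYP-D3(BJ)/def2-SVP the barrier, counted from the separated molecules, rises by 4.5 kcal/mol; both barriers are in electronic energy in the gas phase.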